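Start with what the drawing shows: `Fc1cccc(C[C:9]#[CH:7])c1.C[BH:1]C>>C[B:1](C)/[CH:7]=[CH:9]/Cc1cccc(F)c1`. C7 is the terminal carbon of the alkyne and carries one hydrogen. C9 carries a methylene group, and that group leads to a benzene ring bearing fluorine. B1 carries two methyl groups and H1. Partner A is `[CH:7]#[C:9]Cc1cccc(F)c1`, which bears C7 and C9, and partner B is `C[BH:1]C`, which bears B1 and H1. As drawn, from left to right, this step is a hydroboration of an alkyne by a free monomeric borane, boron and hydrogen adding to one side over four centres.

As drawn, C7-B1 forms, C9-H1 forms and B1-H1 breaks. What must be known before anything can be said about them? Is there an intermediate on the way? Do the three bonds move in step, or does one move before another? Which partner gives electrons? The path runs in one stage.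

Next comes the geometry of the saddle point. The optimised structure has 1.77 Å for C7-B1 and 1.87 Å for C9-H1 and 1.25 Å for B1-H1 at the transition state. For reference, the reactant end of the path has B1-H1 at 1.22 Å at the reactant end of the path, and the product end has C7-B1 at 1.56 Å at the product end of the path and C9-H1 at 1.10 Å.

Distances alone leave open how far each bond has come, and a second measure is needed. By bond order is meant the Wiberg bond order in the IAO basis, by charge the IAO charge, at B3LYP-D3(BJ)/def2-SVP. In these terms, C7-B1 has made 50% of its change in bond order at the transition state, and C9-H1 has made 12% of its change in bond order. B1-H1 has made 20% of its change in bond order. As for the sequence, along the path C7-B1 changes before C9-H1.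

Where between the two ends does the saddle point lie? The transition state is early, and the three forming and breaking bonds have made 27% of their change in bond order on average at the transition state.

Now the electrons. The gap from the HOMO of partner A to the LUMO of partner B at B3LYP-D3(BJ)/def2-SVP, 6.2 eV, is smaller than the gap from the HOMO of partner B to the LUMO of partner A at B3LYP-D3(BJ)/def2-SVP, 7.7 eV. The flow of charge can be checked directly: partner A has given up 0.25 e of charge at the transition state.

How high is the barrier, and how much does the answer depend on the method? What follows is electronic energy at B3LYP-D3(BJ)/def2-TZVP on geometries from B3LYP-D3(BJ)/def2-SVP in the gas phase, with each barrier counted from the complex of the two partners, wherever nothing else is named. Keeping the structures of the saddle point and of the minima on both sides as B3LYP-D3(BJ)/def2-SVP gave them, the barrier in electronic energy above the complex of the two partners in the gas phase is 5.6 kcal/mol at B3LYP-D3(BJ)/def2-SVP, 7.6 kcal/mol at M06-2X/def2-TZVP, -0.5 kcal/mol at PBE0-D3(BJ)/def2-SVP, 7.7 kcal/mol at ωB97X-D/6-311+G(d,p) and 8.3 kcal/mol at B3LYP-D3(BJ)/def2-TZVP.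

Where does the step end? The path closes with a reaction energy that comes to -46.0 kcal/mol between the minima at the two ends of the path, in electronic energy at B3LYP-D3(BJ)/def2-TZVP//B3LYP-D3(BJ)/def2-SVP in the gas phase.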